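`CC[C:6]#[N+:3][O-:4].CC[C:2]#[C:1]C>>CC[c:6]1[n:3][o:4][c:2](CC)[c:1]1C`

`CC[C:6]#[N+:3][O-:4].C[C:1]#[C:2]Br>>CC[c:6]1[n:3][o:4][c:2](Br)[c:1]1C`

The two reactions shown share their class: either one, taken from left to right as drawn, is a 1,3-dipolar cycloaddition of a nitrile oxide to an alkyne.

Single change between the two: on C2 the ethyl member carries an ethyl group, the bromo member a bromine atom. Left-hand side, in both members: two separate molecules. One is the nitrile oxide, with an ethyl group on C6, a triple bond C6-N3, and O4 on N3; N3 has the formal plus charge, O4 the formal minus. The other is the alkyne, with the triple bond C1-C2, a methyl group on C1 and the varied group on C2. Right-hand side, in both members: one molecule, an isoxazole, its five-membered ring running C6, N3, O4, C2, C1 and back to C6. New on the right: the bonds C6-C1 and O4-C2, each joining what were two separate molecules. Gone on the right: both triple bonds, with C6-N3 and C1-C2 drawn double in the ring, and both formal charges. The varied group sits directly on an atom whose bonds change, on both sides: on the left on C2, one end of the alkyne triple bond; on the right on the ring carbon C2, which now holds the new bond to O4.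

Right-hand side less left-hand side, taken between the separate, relaxed molecules of the two sides: that is either member's reaction energy; at neither level is a structure relaxed again: reactants and products stand as optimised at B3LYP-D3(BJ)/def2-SVP; gas phase and electronic energy are common to the four reaction energies; which member has the lower, that is the more negative, reaction energy is said only for differences above 1.0 kcal/mol.

The ethyl member's reaction energy at M06-2X/def2-TZVP amounts to -77.0 kcal/mol, the bromo member's to -79.5 kcal/mol; the bromo member's reaction energy is the lower of the two, by 2.5 kcal/mol.

The ethyl member has a reaction energy of -82.7 kcal/mol at ωB97M-V/def2-TZVP, the bromo member one of -85.2 kcal/mol: a difference of 2.5 kcal/mol, and the bromo member lies lower.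

Run the bromo member's reaction forwards and the ethyl member's backwards, on paper: the energy of that exchange is the bromo member's reaction energy less the ethyl member's.

As the level changes, the ethyl member's reaction energy shifts by -5.7 kcal/mol, the bromo member's by -5.7 kcal/mol: the difference stays at -2.5 kcal/mol, the same to the tenth.

For 245 counted pairs from 172 reactions of the class, the median shift of a reaction energy is 4.9 kcal/mol in size, the median change of a difference 0.2 kcal/mol; eight in ten differences change by 0.6 kcal/mol or less; 154 pairs can be ranked at M06-2X/def2-TZVP, and at ωB97M-V/def2-TZVP the ranking is unchanged in 141, reversed in none and lost, as too close, in 13; the pairs counted for the class include this pair.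

In the case of one more pair from this class, take the difference as it stands at M06-2X/def2-TZVP and use that value at ωB97M-V/def2-TZVP: eight pairs out of ten stay within 0.6 kcal/mol; the ranking is kept in 141 of 154 ranked pairs; single reaction energies are shifted at least twice as much, 4.9 kcal/mol against 0.2 kcal/mol in the median; the accuracy of either level is not what these counts test.

The rule holds exactly here: the difference is the same to the tenth at both settings; the bromo member stays the lower member, at M06-2X/def2-TZVP and at ωB97M-V/def2-TZVP.

How often such an estimate holds was counted on some computed cases of the class; for further cases it may hold less often.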